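`CC(C)C/[CH:9]=[CH:4]/[CH2:7][SiH3:2]>>CC(C)C[C@@H:9]([CH:4]=[CH2:7])[SiH3:2]`

`FC(F)(F)c1ccc(/[CH:9]=[CH:4]/[CH2:7][SiH3:2])cc1>>FC(F)(F)c1ccc([C@@H:9]([CH:4]=[CH2:7])[SiH3:2])cc1`

The two reactions drawn here belong to one class: read from left to right, each is a 1,3-silyl shift of an allylsilane.

Same in the isobutyl member and the 4-(trifluoromethyl)phenyl member: a three-carbon allyl unit, C7, C4 and C9, with a silyl group, Si2 and its three hydrogens, on the methylene carbon C7, and a double bond between C4 and C9. Same bond changes too. Si2-C9 forms and Si2-C7 breaks, so the silyl group ends up at the opposite end of the unit. C7-C4 rises to a double bond and C4-C9 drops to a single bond. C4 stays the middle atom and keeps its one hydrogen.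

The one change between the members is the group on C9, an atom that gains a bond. In the isobutyl member it is a branched, saturated four-carbon chain, attached through its methylene carbon, with a methine carbon and two methyl groups beyond that. In the 4-(trifluoromethyl)phenyl member it is a six-membered benzene ring bonded directly to C9, with the trifluoromethyl group para to that attachment, across the ring from C9.

Products: each is a terminal alkene, with C7 as the methylene end of the new double bond to C4. C9 is now a stereocentre carrying hydrogen, Si2, C4 and the varied group.

The energies at both levels rest on the geometries optimised at B3LYP-D3(BJ)/def2-SVP; the kind of energy and the medium stay the same throughout: electronic energy, in the gas phase; either member's barrier starts from the reactant at its lowest located minimum; gaps of 1.0 kcal/mol or less are left uncalled.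

At B3LYP/def2-SVP one finds a barrier of 52.1 kcal/mol for the isobutyl member and of 49.7 kcal/mol for the 4-(trifluoromethyl)phenyl member; the gap is 2.4 kcal/mol, and the lower barrier is the 4-(trifluoromethyl)phenyl member's.

At B3LYP-D3(BJ)/def2-SVP the calculation gives 51.1 kcal/mol for the isobutyl member and 47.5 kcal/mol for the 4-(trifluoromethyl)phenyl member: the 4-(trifluoromethyl)phenyl member has the lower one, by 3.6 kcal/mol.

The isobutyl member's barrier moves by -1.0 kcal/mol from B3LYP/def2-SVP to B3LYP-D3(BJ)/def2-SVP, the 4-(trifluoromethyl)phenyl member's by -2.2 kcal/mol; taken as the 4-(trifluoromethyl)phenyl member's barrier less the isobutyl member's, the gap is -2.4 kcal/mol at B3LYP/def2-SVP and -3.6 kcal/mol at B3LYP-D3(BJ)/def2-SVP, a move of 1.2 kcal/mol.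

Taking the counted pairs of the class together, 245 pairs of 186 reactions, the median size of a barrier's move is 2.0 kcal/mol, that of a gap's move 0.4 kcal/mol; 0.8 kcal/mol or less holds for eight of ten gaps; 158 of the pairs have a gap that is called at B3LYP/def2-SVP: at B3LYP-D3(BJ)/def2-SVP the order is kept in 145 of these, turned round in none and too close to call in 13; this pair is one of those counted.

Turning to a further pair of the class, the estimate of the gap at B3LYP-D3(BJ)/def2-SVP is the gap at B3LYP/def2-SVP, to within 0.8 kcal/mol in eight cases of ten; the barriers themselves move at least twice as far: 2.0 kcal/mol in the median against 0.4 kcal/mol; how true either level is lies outside these numbers.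

Here the gap moves by 1.2 kcal/mol and so lies beyond the 0.8 kcal/mol that eight of ten keep; and the order stands: the lower barrier is the 4-(trifluoromethyl)phenyl member's at B3LYP/def2-SVP and at B3LYP-D3(BJ)/def2-SVP.

How often such an estimate holds was counted on some computed cases of the class; for further cases it may hold less often.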